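The bonds to be made and broken are what you look for in `[CH3:6][OH:7].CC(C)(c1ncco1)[CH:9]=[O:3]>>[CH2:6]=[O:7].CC(C)(c1ncco1)[CH2:9][OH:3]`. The step drawn here, read from left to right, is an uncatalysed transfer of two hydrogens from an alcohol to a carbonyl group. You have two bonds to make, H6-C9 and H7-O3, and two to break, H6-C6 and O7-H7.

What are the two molecules on the left? The alcohol, `[CH3:6][OH:7]`, is methanol: C6 carries three hydrogens, H6 among them, and is joined to O7, which carries H7. And the other molecule? That is `CC(C)([CH:9]=[O:3])c1ncco1`, an aldehyde. Its carbon C9 bears one hydrogen and a double bond to O3, and its remaining bond runs to a carbon that carries no hydrogen. That carbon holds two methyl groups and an oxazole ring. The oxazole is a five-membered ring of three carbons, one nitrogen and one oxygen, attached through the ring carbon that stands between the nitrogen and the oxygen. None of its atoms has a label, and none of its bonds is among those that change.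

Where does each hydrogen go? H6 passes from carbon to carbon, from C6 to C9. H7 passes from oxygen to oxygen, from O7 to O3. What happens to the two carbon-oxygen links? Both atoms stay joined in each case, and the bond order changes: C6-O7 rises to a double bond, and C9-O3 drops to a single bond.

What comes out on the right? You get formaldehyde, `[CH2:6]=[O:7]`, in which C6 keeps two hydrogens, and the alcohol `CC(C)([CH2:9][OH:3])c1ncco1`, in which C9 is now a methylene carbon bearing the former H6 and O3 bears the former H7.

Electronic energies in the gas phase, barriers from the separated molecules; both levels on geometries from B3LYP-D3(BJ)/def2-SVP. Between B3LYP-D3(BJ)/def2-SVP and B3LYP-D3(BJ)/def2-TZVP this step's barrier moves by +5.6 kcal/mol: from 19.1 kcal/mol to 24.7 kcal/mol. Among the 75 steps of its class computed alike the median move is +5.4 kcal/mol; between +4.5 kcal/mol and +6.1 kcal/mol lie eight of ten: this step lies inside that span. A next step of this class computed alike: its barrier at B3LYP-D3(BJ)/def2-SVP plus the class's median, give or take 0.9 kcal/mol, is what to expect at B3LYP-D3(BJ)/def2-TZVP: it held in eight of ten or more of these steps. For this step too the sum came within the allowance: 24.5 kcal/mol, 0.2 kcal/mol from its barrier at B3LYP-D3(BJ)/def2-TZVP; with nothing added the two barriers lie 5.6 kcal/mol apart; this step is itself among the 75 steps counted.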